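First sight of the structures: `[C@]12(C)[CH2:2][C@@H:4]([C@@H](C)[C@@]([C@H]2CCC=C1C)(CCC1=CC(=O)OC1)C)[O:3][C:5](C)=[O:8]>>[OH:8][C:5](C)=[O:3].C1(C)=CCC[C@@H]2[C@](CCC3COC(=O)C=3)(C)[C@@H]([CH:4]=[CH:2][C@]21C)C`. The forecaster thought of a single intramolecular motion: O8 would reach over and take H2 from C2, while O3-C4 would break. Carbon-oxygen cleavage should outrun the proton transfer, and the forecaster reasoned that C4 would carry cationic character, with matching negative charge on the carboxylate unit. A secondary carbon at C4 was expected to support this polarised structure better than a primary centre would. The forecaster argued that the ring could reach no perfect eclipsing without some twisting. The flattening of C4 and C2 should offset part of that penalty. In the gas phase the separated charges would find no support, and the forecaster reasoned that this would weigh on the barrier. O3-C4 should be strongly stretched at the saddle point to reflect the advanced ionisation. H2 was expected in mid-flight and somewhat closer to O8, since the developing carboxylate should pull it strongly.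

This is a loss of acetic acid from an acetate. The drawn structures fix the bookkeeping. In the reactant, C4 carries the acetate oxygen O3, C2 is its ring neighbour and carries H2, and O8 is the carbonyl oxygen on C5. Between the two sides, O8-H2 forms, while O3-C4 and C2-H2 break. C5-O8 becomes single, C5-O3 rises to a double bond, and C4-C2 becomes a double bond. The products are acetic acid and a ring alkene.

A neural network potential named OrbMol v2 supplied both energies and geometries. The potential approximates ωB97M-V/def2-TZVPD. The electronic energies were corrected by a small network taught on related steps at the potential's target DFT level. Values are gas-phase electronic energy, measured from the reactant-side minimum. For this step the computation gives a barrier of 43.5 kcal/mol. The blind guess of 47.0 kcal/mol for the barrier lies 3.5 kcal/mol over the calculated value. The energy balance of the step is a reaction energy that comes to 3.1 kcal/mol from the first minimum to the last, with the products together as one complex. The path started from a single initial conformer.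

The saddle point itself comes next. The Wiberg bond orders stem from GFN2-xTB. The three bonds that form or break appear as O8-H2 with a bond order of 0.25 at the saddle, O3-C4 with a bond order of 0.23 and C2-H2 with a bond order of 0.54. Among the bonds of the acetate group and the ring, the structure has C5-O8 with a bond order of 1.43, C5-O3 with a bond order of 1.48 and C4-C2 with a bond order of 1.36.

Lengths complete the description. For the bond that H2 leaves, the structures give C2-H2 of length 1.09 Å at the reactant end and C2-H2 at 1.24 Å at the saddle. For the carbon-oxygen bond that breaks, the geometries show O3-C4 of length 1.45 Å in the path's first minimum and O3-C4 at 2.15 Å at the saddle. The guess of 2.12 Å for O3-C4 is 0.03 Å shorter than the calculated value. The bond that forms appears as O8-H2 at 0.98 Å at the end of the path and as O8-H2 at 1.45 Å at the saddle. The guess of 1.25 Å for O8-H2 is 0.20 Å shorter than the calculated value. The guess that H2 would lie closer to O8 did not hold, as it is still closer to C2 at the saddle. Zero-point energy is missing from the electronic energies, while a hydrogen moves in this step.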